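`C[Si:3](C)(C)[C@@H:5]1[CH:8]=[CH:1][CH:2]=[C:6]1C1CC1`

The trimethylsilyl group sits on C5, the saturated carbon of the ring, and C5 also carries a hydrogen. C5 has two ring neighbours. C6 carries a cyclopropyl group and no hydrogen, while C8 carries a hydrogen. The remaining ring atoms, C1 and C2, each carry a hydrogen as well. The molecule as a whole is `C[Si](C)(C)[C@@H]1C=CC=C1C1CC1`, a cyclopentadiene: a five-membered carbon ring with the silicon group on its saturated carbon and a three-membered cyclopropyl ring on a neighbouring carbon.

With the atoms labelled, the change reads `C[Si:3](C)(C)[C@@H:5]1[CH:8]=[CH:1][CH:2]=[C:6]1C1CC1>>C[Si:3](C)(C)[C@H:8]1[CH:5]=[C:6](C2CC2)[CH:2]=[CH:1]1`. The silicon atom, Si3, changes its ring carbon: the Si3-C5 bond breaks and the Si3-C8 bond forms in the same step. Its three methyl groups go with it. The double bonds of the ring shift as well. C8-C1 drops to a single bond and C2-C6 drops to a single bond, while C5-C6 rises to a double bond and C1-C2 rises to a double bond. The five-membered carbon ring stays closed throughout, and the cyclopropyl ring stays intact.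

The product, `C[Si:3](C)(C)[C@@H:8]1[CH:1]=[CH:2][C:6](C2CC2)=[CH:5]1`, is again a cyclopentadiene. C8 is now its saturated carbon and holds the trimethylsilyl group and its own hydrogen. C5 keeps its hydrogen and is now a double-bond carbon of the ring. C6 keeps the cyclopropyl group and stays a double-bond carbon. In the product, C5 stands between C6 and the carbon that bears the silicon. C1 and C2 keep their hydrogens.

43 reactions that we have computed ourselves make up a card of this reaction's class: each, as drawn, a [1,5]-sigmatropic shift of a silyl group around a cyclopentadiene ring, each with a path that joins its two ends; all of them are computed here along the path that moves the silyl group from the saturated ring carbon to the neighbouring ring carbon on the side away from the ring's other group, and start from a 5-(dimethylsilyl)cyclopentadiene with a group at position 1, a 5-silylcyclopentadiene with a group at position 1 or a 5-(trimethylsilyl)cyclopentadiene with a group at position 1; this reaction, of which the same holds, is not among them. Energies are electronic energies at ωB97M-V/def2-TZVP//B3LYP-D3(BJ)/def2-SVP in the gas phase; a barrier counts from the minimum at the reactant end of the path. Eight of ten barriers of the card lie between 12.3 kcal/mol and 14.3 kcal/mol; the median, 12.8 kcal/mol, is the estimate for this reaction. The card's test on itself: each member is left out in turn and given the median of the others; the mean absolute error is 0.7 kcal/mol, and 91% of the estimates lie within two kcal/mol. For this reaction the calculation gives a barrier of 13.5 kcal/mol. Against the card's middle eight tenths this barrier lies inside the span. The estimate missed by 0.7 kcal/mol, too low; that is about as large as the card's mean error of 0.7 kcal/mol. At the saddle point, Si3-C8: between 2.14 Å and 2.20 Å in eight of ten of the card's reactions, 2.15 Å in their median, which is the estimate, 2.21 Å in the calculation, 0.06 Å apart; Si3-C5: between 2.14 Å and 2.19 Å in eight of ten of the card's reactions, 2.16 Å in their median, which is the estimate, 2.17 Å in the calculation, 0.01 Å apart. As judged by how far its bonds have changed, the saddle point is central.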